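Four bonds have to change in `C[C:6](C)(C)[C@H:3](N)[CH2:1][O:9]N>>C[C:6](C)(C)[CH2:1][C@H:3](N)[O:9]N`. C6-C1 and C3-O9 form. C6-C3 and C1-O9 break. That is my list, and I hold to it.

I read the left side first. C6 is the central carbon of the tert-butyl group, and it is bonded to C3. C3 also carries an amino group and a hydrogen. C3 is joined to C1. C1 is a methylene carbon bonded to O9, and O9 carries a second amino group.

Now the right side. C6 is bonded to C1. O9 is bonded to C3. C1 and C3 stay joined to each other. Both amino groups keep their places, one on the carbon, one on the oxygen. The three methyl groups stay on C6. So the tert-butyl group and the oxygen trade places across that one link. I commit to that reading of the drawing. The reacting atoms form a ring of four atoms at the transition state.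

Now I fix the terms for the energies. Barriers are counted from the minimum at the reactant end of the path; unless something else is named they are given in electronic energy, in the gas phase, at B3LYP-D3(BJ)/def2-SVP. By bond order is meant the Wiberg bond order in the IAO basis, by charge the IAO charge.

I go to C6-C3 and C1-O9, the pair on my list that has to break: 24% into the stretch of the path in which the bonds change, the electronic energy at B3LYP-D3(BJ)/def2-SVP in the gas phase stands at 59.4 kcal/mol above the minimum at the reactant end of the path; C6-C1 is 2.49 Å long (bond order 0.06), C3-O9 is 2.45 Å long (0.03), C6-C3 is 2.24 Å long (0.57), C1-O9 is 1.61 Å long (0.78).

Where does the transition state lie? The transition state comes at 45% of the stretch of the path in which the bonds change, and judged by how far the bond changes have come, the transition state is central.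

How high does it stand? The calculation gives a barrier in electronic energy above the minimum at the reactant end of the path at B3LYP-D3(BJ)/def2-SVP in the gas phase that comes to 84.6 kcal/mol. Beside it I set a barrier in electronic energy above the minimum at the reactant end of the path at ωB97M-V/def2-TZVP//B3LYP-D3(BJ)/def2-SVP in the gas phase that comes to 92.9 kcal/mol.

Which of the two new bonds has come further at that point? At the transition state, C3-O9 is less advanced than C6-C1.

And how do the two breaking bonds stand there against C3-O9? C6-C3 is further along than C3-O9 at the transition state, and at the transition state, C1-O9 is further along than C3-O9.

I move on along the path and look at C6-C1 and C3-O9: 75% into the stretch of the path in which the bonds change, the electronic energy at B3LYP-D3(BJ)/def2-SVP in the gas phase stands at 38.5 kcal/mol above the minimum at the reactant end of the path; C6-C1 is 1.65 Å long (bond order 0.91), C3-O9 is 2.15 Å long (0.51), C6-C3 is 2.55 Å long (0.01), C1-O9 is 2.44 Å long (0.01).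

At 75% of that stretch the path is not yet at its end: the energy there lies 46.4 kcal/mol above the minimum at the product end of the path. The step as a whole carries a reaction energy in electronic energy between the minima at the two ends of the path at B3LYP-D3(BJ)/def2-SVP in the gas phase that comes to -7.9 kcal/mol.

Do the bonds change together or one after the other? Along the path the bonds change in one stage.

And what is the sequence for the bond to O9 that forms and the two bonds that break? Along the path C6-C3 changes before C3-O9, and along the path C3-O9 lags behind C1-O9.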